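How high is the barrier of this step, and what does its transition state look like?

Start with what the forecaster could see and what it could not. It saw the structures, the bonds that change, the level and the medium, and the numbers of the calculation stayed hidden from it. Here is the step as drawn: `COC[C:1](=[O:6])/[CH:9]=[CH:3]\[O:2][C:8](C)=O>>COC/[C:1]([O:6][C:8](C)=O)=[CH:9]/[CH:3]=[O:2]`.

The step drawn here, read from left to right, is a 1,5-shift of an acyl group between the two oxygens of an enol ester of a 1,3-dicarbonyl compound.

Read the left side slowly. C1 carries the ketone oxygen O6 and a methoxymethyl group, C9 and C3 are joined by a double bond, and O2 on C3 carries the acetyl carbon C8. On the right, C8 sits on O6, and C3 with O2 is now an aldehyde. So O6-C8 forms and O2-C8 breaks. Along the chain, C1-C9 rises to a double bond, C3-O2 rises to a double bond, O6-C1 drops to a single bond and C9-C3 drops to a single bond.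

From these structures the forecaster pictured C8 passing through a roughly tetrahedral arrangement with partial bonds to both oxygens. It reasoned that losing the ketone should cost a little and that the more substituted enol ester should gain a little. With so small a driving force, the transition state should be central and both partial bonds should be of similar length. The forecaster judged those lengths from what a partial bond to a pseudo-tetrahedral acyl carbon should measure. The forecaster expected a neutral shift with no outside base or proton relay to pay for two things: reaching the tetrahedral-like geometry at C8 and partly interrupting the conjugation of the enone.

Now let us turn to the calculation. Energies are given in enthalpy at PBE0-D3(BJ)/def2-SVP//B3LYP-D3(BJ)/def2-SVP in the gas phase, unless something else is named, and a barrier is counted from the reactant at its lowest located minimum.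

The two sides of the step are linked by a 1.2 kcal/mol reaction energy in enthalpy between the separate, relaxed molecules of the two sides at PBE0-D3(BJ)/def2-SVP//B3LYP-D3(BJ)/def2-SVP in the gas phase. The path has a single stage, and its saddle point has a single imaginary frequency of 391i cm-1.

For the climb itself, the calculation gives a barrier of 13.1 kcal/mol in enthalpy above the reactant at its lowest located minimum at PBE0-D3(BJ)/def2-SVP//B3LYP-D3(BJ)/def2-SVP in the gas phase. The blind forecast of 26.0 kcal/mol for the barrier in enthalpy above the reactant at its lowest located minimum at PBE0-D3(BJ)/def2-SVP//B3LYP-D3(BJ)/def2-SVP in the gas phase came out 12.9 kcal/mol too high.

Next come the two partial bonds. As a yardstick, the relaxed ends of the path have O2-C8 at 1.39 Å at the reactant end of the path and O6-C8 at 1.39 Å at the product end of the path. Take the forming bond first: the saddle point shows O6-C8 at 1.77 Å at the transition state. The forecast of 1.92 Å for O6-C8 came out 0.15 Å too long, which counts as a hit. The breaking bond stands at O2-C8 at 1.78 Å. The forecast of 1.95 Å for O2-C8 came out 0.17 Å too long. O6-C8 at the transition state, 1.77 Å, and O2-C8, 1.78 Å, are about the same.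

How far has each bond come? The bond orders are of Wiberg's kind, in the IAO basis and the charges are IAO charges, at B3LYP-D3(BJ)/def2-SVP. The two partial bonds show an O6-C8 bond order of 0.45 at the transition state and an O2-C8 bond order of 0.44. In the carbon chain the structure has a C1-C9 bond order of 1.35 and a C9-C3 bond order of 1.38. The two carbon-oxygen bonds of the chain carry a C3-O2 bond order of 1.45 and an O6-C1 bond order of 1.41.

The charges can be read in pairs. On the departing oxygen, the calculation has O2 with a charge of -0.32 e at the reactant end of the path and O2 with a charge of -0.38 e at the transition state. The acyl carbon shows C8 with a charge of 0.55 e at the reactant end of the path and C8 with a charge of 0.55 e at the transition state.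

Now put the change in bond order on a scale. O6-C8 has made 46% of its change in bond order, and O2-C8 has made 55% of its change in bond order. The two forming and breaking bonds have made 51% of their change in bond order on average. Of the stretching of the two forming and breaking bonds in the imaginary mode, O6-C8 makes up 46%. The blind forecast that the transition state would be central holds: this is a central transition state.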